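I start with what is drawn. The diene is `[CH2:5]=[CH:4]/[CH:2]=[CH:9]\C`, with the chain C9, C2, C4, C5. C9 carries a methyl group. C5 is a plain methylene end. The other molecule is `[CH2:6]=[CH:1]C(=O)N(C)C`. Its C1 bears the dimethylamide group and C6 is a methylene end.

Now the bookkeeping. C5-C1 forms. C9-C6 forms. C4-C2 rises to a double bond. C5-C4 drops to a single bond, and C2-C9 drops to a single bond. C1-C6 drops to a single bond. The reacting atoms form a ring of six at the saddle point, which is exo, with the amide carbonyl group s-cis to the C1-C6 double bond. The product is `C[C@H]1C=CC[C@@H](C(=O)N(C)C)C1`.

How high is the climb? The forecaster reasoned that the methyl group on C9 would sit on the inner side of the reacting shape of the diene. It expected this to cost energy on the way to the saddle point. The forecaster judged the amide to be a weak activator of C1 and C6, since the nitrogen lone pair should feed back into the carbonyl group. It expected the exo approach to give up a stabilizing contact. For the reaction energy, the forecaster argued that trading two pi bonds for two sigma bonds should release a typical amount of energy, and it expected a further release from the relaxed ring.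

I fix the convention next: the level is ωB97M-V/def2-TZVP//B3LYP-D3(BJ)/def2-SVP in the gas phase and the energies are given in electronic energy, unless something else is named; a barrier is counted from the separated molecules. For this saddle point I get a barrier of 21.1 kcal/mol in electronic energy above the separated molecules at ωB97M-V/def2-TZVP//B3LYP-D3(BJ)/def2-SVP in the gas phase. On that number, the blind forecast of 26.0 kcal/mol for the barrier in electronic energy above the separated molecules at ωB97M-V/def2-TZVP//B3LYP-D3(BJ)/def2-SVP in the gas phase came out 4.9 kcal/mol too high. The product side comes as a -47.3 kcal/mol reaction energy in electronic energy between the separate, relaxed molecules of the two sides at ωB97M-V/def2-TZVP//B3LYP-D3(BJ)/def2-SVP in the gas phase. The blind forecast of -38.0 kcal/mol for the reaction energy in electronic energy between the separate, relaxed molecules of the two sides at ωB97M-V/def2-TZVP//B3LYP-D3(BJ)/def2-SVP in the gas phase came out 9.3 kcal/mol too high.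

Now I change the kind of energy, one move at a time. Zero-point energy enters: going from electronic energy to electronic energy with zero-point energy at B3LYP-D3(BJ)/def2-SVP in the gas phase raises the barrier, counted from the separated molecules, by 2.3 kcal/mol. Enthalpy next: going from electronic energy to enthalpy at B3LYP-D3(BJ)/def2-SVP in the gas phase raises the barrier, counted from the separated molecules, by 1.2 kcal/mol. Then free energy, where going from electronic energy to free energy (harmonic, 1 atm) at B3LYP-D3(BJ)/def2-SVP in the gas phase raises the barrier, counted from the separated molecules, by 16.4 kcal/mol. The low modes need a word. After Grimme, each vibration's entropy lies between that of a harmonic oscillator and that of a free rotor, closer to the rotor the softer the vibration, while zero-point energy and enthalpy stay harmonic. With that treatment the calculation has a barrier of 37.7 kcal/mol in free energy (low modes after Grimme, 1 atm) above the separated molecules at ωB97M-V/def2-TZVP//B3LYP-D3(BJ)/def2-SVP in the gas phase. I finish with the standard state, and the same saddle point is quoted as a barrier of 35.6 kcal/mol in free energy (harmonic, 1 M) above the separated molecules at ωB97M-V/def2-TZVP//B3LYP-D3(BJ)/def2-SVP in the gas phase.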